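`C/[C:9](O)=[C:4](\O)C[C:2](=O)[OH:3]`

Two bonds have to be made in this step, C2-C4 and C9-O3, and one bond, C2-O3, has to be broken. The starting molecule is `C/[C:9](O)=[C:4](\O)C[C:2](=O)[OH:3]`. In it C9 and C4 are joined by a double bond, each of the two carries a hydroxyl group, and a methylene group links C4 to the acid carbon C2, which holds the hydroxyl oxygen O3.

What does the product look like? It is `C[C:9](O)([OH:3])[C:4]1(O)C[C:2]1=O`. O3 has left C2 and now stands on C9, beside the hydroxyl group that C9 already had. C2 keeps its carbonyl oxygen and is bonded to C4, so C2, C4 and the methylene carbon close a ring of three carbon atoms. C4-C9 drops to a single bond.

How are the reacting atoms arranged at the top of the path? C2, O3, C9 and C4 are the atoms whose bonds change, and at the saddle point they form a ring of four atoms.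

Where do the structures come from? The saddle point and the minima on both sides of it were optimised at B3LYP-D3(BJ)/def2-SVP in the gas phase. Every other level named below is a single point on those structures.

How are the energies counted? Throughout, barriers are counted from the minimum at the reactant end of the path; unless something else is named they are given in electronic energy, in the gas phase, at B3LYP-D3(BJ)/def2-SVP.

How high is the barrier, and what does each of the other levels make of it? In the calculation, keeping the structures of the saddle point and of the minima on both sides as B3LYP-D3(BJ)/def2-SVP gave them, the barrier in electronic energy above the minimum at the reactant end of the path in the gas phase is 80.4 kcal/mol at B3LYP-D3(BJ)/def2-SVP, 80.9 kcal/mol at B3LYP/def2-SVP, 81.9 kcal/mol at M06-2X/def2-TZVP and 79.6 kcal/mol at ωB97M-V/def2-TZVP.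

What is the energy between the two ends of the path? The geometry's own level yields a reaction energy in electronic energy between the minima at the two ends of the path at B3LYP-D3(BJ)/def2-SVP in the gas phase that comes to 43.9 kcal/mol. With the dispersion term left out there is a reaction energy in electronic energy between the minima at the two ends of the path at B3LYP/def2-SVP//B3LYP-D3(BJ)/def2-SVP in the gas phase that comes to 44.1 kcal/mol. The third level has a reaction energy in electronic energy between the minima at the two ends of the path at M06-2X/def2-TZVP//B3LYP-D3(BJ)/def2-SVP in the gas phase that comes to 39.7 kcal/mol. The fourth has a reaction energy in electronic energy between the minima at the two ends of the path at ωB97M-V/def2-TZVP//B3LYP-D3(BJ)/def2-SVP in the gas phase that comes to 39.7 kcal/mol.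

What does the dispersion term do to the barrier? Here, at B3LYP-D3(BJ)/def2-SVP, in electronic energy, the D3(BJ) dispersion term moves the barrier, counted from the minimum at the reactant end of the path, by 0.5 kcal/mol, which counts as about the same.

How does the barrier at each of the two remaining levels stand against that of the geometry's own level? For the one, in electronic energy in the gas phase, the change from B3LYP-D3(BJ)/def2-SVP to M06-2X/def2-TZVP//B3LYP-D3(BJ)/def2-SVP raises the barrier, counted from the minimum at the reactant end of the path, by 1.5 kcal/mol.

For the other, in electronic energy in the gas phase, the change from B3LYP-D3(BJ)/def2-SVP to ωB97M-V/def2-TZVP//B3LYP-D3(BJ)/def2-SVP moves the barrier, counted from the minimum at the reactant end of the path, by 0.8 kcal/mol, which counts as about the same.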